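How high is the barrier of the step that joins `N[C:9](=O)[OH:8]` and `NC(=O)/[N:1]=[N:7]/O` into `NC(=O)N(O)N(O)C(N)=O`, and by how much does that number differ from level to level?

Two bonds have to form, N7-C9 and N1-O8, and one has to break, C9-O8. N7-N1 drops to a single bond. In the reactants, O8 is the hydroxyl oxygen on C9, and C9 also carries an amino group and a carbonyl oxygen. In the product, O8 is the hydroxyl oxygen on N1, while C9 with its amino group and carbonyl oxygen stands on N7. N7 keeps its own hydroxyl group throughout, and N1 keeps its amide carbonyl group. At the saddle point, N1, N7, C9 and O8 form a ring of four atoms.

The saddle point and the minima on both sides were optimised at B3LYP-D3(BJ)/def2-SVP. Every other level named here is a single point on those geometries. Two questions are open. What barrier does the geometry's own level give, and what shift does each of the other levels bring?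

For the energies, the level is B3LYP-D3(BJ)/def2-SVP in the gas phase and the energies are given in electronic energy, unless something else is named; a barrier is counted from the separated molecules. The calculation finds a barrier of 77.8 kcal/mol in electronic energy above the separated molecules at B3LYP-D3(BJ)/def2-SVP in the gas phase.

What happens at a level with the same basis set? The next level is B3LYP/def2-SVP, and it yields a barrier of 84.0 kcal/mol in electronic energy above the separated molecules at B3LYP/def2-SVP//B3LYP-D3(BJ)/def2-SVP in the gas phase. Going from B3LYP-D3(BJ)/def2-SVP to B3LYP/def2-SVP//B3LYP-D3(BJ)/def2-SVP, in electronic energy in the gas phase, raises the barrier, counted from the separated molecules, by 6.2 kcal/mol.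

The two remaining levels share a different basis set, and each is again a single point on the same geometries. The saddle point of this step then stands at a barrier of 89.5 kcal/mol in electronic energy above the separated molecules at M06-2X/def2-TZVP//B3LYP-D3(BJ)/def2-SVP in the gas phase. Going from B3LYP-D3(BJ)/def2-SVP to M06-2X/def2-TZVP//B3LYP-D3(BJ)/def2-SVP, in electronic energy in the gas phase, raises the barrier, counted from the separated molecules, by 11.7 kcal/mol.

The last of the levels brings a barrier of 85.8 kcal/mol in electronic energy above the separated molecules at ωB97M-V/def2-TZVP//B3LYP-D3(BJ)/def2-SVP in the gas phase. Going from B3LYP-D3(BJ)/def2-SVP to ωB97M-V/def2-TZVP//B3LYP-D3(BJ)/def2-SVP, in electronic energy in the gas phase, raises the barrier, counted from the separated molecules, by 8.0 kcal/mol.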